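Read the two partners as drawn. The diene `C/[CH:6]=[CH:4]/[CH:8]=[CH:3]/Cl` carries a methyl group on C6 and a chlorine on C3, its two ends, with C4 and C8 between them. The alkene `[CH2:1]=[CH:9]C(N)=O` bears a primary amide group on C9, while C1 is an unsubstituted methylene end.

Which bonds must change to reach `C[C@H:6]1[CH:4]=[CH:8][C@@H:3](Cl)[CH2:1][C@H:9]1C(N)=O`? C6-C9 forms and C3-C1 forms, so a cyclohexene ring closes. C4-C8 rises to a double bond. C6-C4 drops to a single bond, C8-C3 drops to a single bond, and C9-C1 drops to a single bond. At the saddle point the reacting atoms make a ring of six, endo, with the diene s-cis.

How high would one put the climb from the structures alone? The forecaster reasoned that substituents on both diene ends would encumber the approach and that reaching the s-cis form would cost something. It reasoned that an amide should activate the alkene weakly, and that the chlorine should offset the methyl group's donation. The barrier was therefore expected in the upper range for a thermal cycloaddition. For the reaction energy the forecaster argued that trading two pi bonds for two sigma bonds should release much energy, and that the neighbouring ring substituents would trim it somewhat.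

A convention comes before any energy: what follows is electronic energy at ωB97M-V/def2-TZVP on geometries from B3LYP-D3(BJ)/def2-SVP in the gas phase wherever nothing else is named, with each barrier counted from the separated molecules. For this saddle point the calculation finds a barrier in electronic energy above the separated molecules at ωB97M-V/def2-TZVP//B3LYP-D3(BJ)/def2-SVP in the gas phase that comes to 17.5 kcal/mol. The blind forecast of 20.0 kcal/mol for the barrier in electronic energy above the separated molecules at ωB97M-V/def2-TZVP//B3LYP-D3(BJ)/def2-SVP in the gas phase was 2.5 kcal/mol too high.

What lies at the other end of the path? The product side shows a reaction energy in electronic energy between the separate, relaxed molecules of the two sides at ωB97M-V/def2-TZVP//B3LYP-D3(BJ)/def2-SVP in the gas phase that comes to -43.7 kcal/mol. As to that energy, the blind forecast of -35.0 kcal/mol for the reaction energy in electronic energy between the separate, relaxed molecules of the two sides at ωB97M-V/def2-TZVP//B3LYP-D3(BJ)/def2-SVP in the gas phase was 8.7 kcal/mol too high.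

From where else can the climb be counted? The two partners form a complex, and from it the same saddle point has a barrier in electronic energy above the complex of the two partners at ωB97M-V/def2-TZVP//B3LYP-D3(BJ)/def2-SVP in the gas phase that comes to 19.5 kcal/mol. At the level of the geometries, counted from the complex of the two partners the barrier in electronic energy at B3LYP-D3(BJ)/def2-SVP in the gas phase is 3.8 kcal/mol higher than counted from the separated molecules. The depth of the complex is no sharp number here: in a double-zeta basis close partners borrow each other's basis functions, and that lowers both the complex and the transition state by a few kcal/mol against the separated molecules.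

What do other levels make of the same geometries? Side by side, on the geometries optimised at B3LYP-D3(BJ)/def2-SVP, the saddle point's and those of the minima on both sides, the barrier in electronic energy above the separated molecules in the gas phase comes to 10.6 kcal/mol at B3LYP-D3(BJ)/def2-SVP, 15.1 kcal/mol at B3LYP-D3(BJ)/def2-TZVP, 14.3 kcal/mol at M06-2X/6-311+G(d,p), 12.6 kcal/mol at PBE0-D3(BJ)/def2-TZVP and 17.5 kcal/mol at ωB97M-V/def2-TZVP. One of the shifts in full: set against B3LYP-D3(BJ)/def2-SVP, B3LYP-D3(BJ)/def2-TZVP//B3LYP-D3(BJ)/def2-SVP raises the barrier, counted from the separated molecules, by 4.5 kcal/mol, both in electronic energy in the gas phase.

Does a surrounding medium move the number? For the polar solvent, going from the gas phase to the SMD (solvation model based on density) continuum model of acetonitrile at B3LYP-D3(BJ)/def2-SVP, in electronic energy, moves the barrier, counted from the separated molecules, by 0.5 kcal/mol, which counts as about the same. For the other one, going from the gas phase to the SMD (solvation model based on density) continuum model of toluene at B3LYP-D3(BJ)/def2-SVP, in electronic energy, moves the barrier, counted from the separated molecules, by 0.8 kcal/mol, which counts as about the same.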